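Start with the groups around the reacting atoms in `C[N+:9]([C-:6](c1ccc(C(F)(F)F)cc1)[CH:3]=[CH2:1])=[CH2:2]>>C[N:9]1[C:6](c2ccc(C(F)(F)F)cc2)=[CH:3][CH2:1][CH2:2]1`. N9 carries a methyl group and is doubly bonded to C2, a methylene end with two hydrogens. N9 is also bonded to C6, which bears a phenyl ring with a trifluoromethyl group at the ring position opposite C6. The third bond at C6 goes to C3, and C3, with its one hydrogen, is doubly bonded to C1, the methylene end of a vinyl group. As drawn, the reactant carries two formal charges, plus on N9 and minus on C6.

The step drawn here, read from left to right, is a 1,5-electrocyclisation of a C-vinyl azomethine ylide.

The two methylene ends, C1 and C2, are the atoms that meet. C1-C2 forms, and it is the one new bond between atoms that were unconnected on the reactant side. The product is `C[N:9]1[CH2:2][CH2:1][CH:3]=[C:6]1c1ccc(C(F)(F)F)cc1`, a five-membered ring made of N9, C6, C3, C1 and C2, with no formal charge on any atom. No pair of atoms loses its connection on the product side. What is gone is the second bond in two of the double bonds. N9-C2 drops to a single bond. C3-C1 drops to a single bond as well. C6-C3 rises to a double bond. N9 now has three single bonds, to the methyl group, to C2 and to C6. C6 is a ring carbon bearing the phenyl ring, and its double bond to C3 lies inside the ring, right next to N9.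

Each reaction energy is taken between the reactant and the product, each at its lowest located minimum; electronic energies in the gas phase are used throughout; the geometries come from B3LYP-D3(BJ)/def2-SVP and stay the same at both levels. At M06-2X/def2-TZVP this step's reaction energy is -41.9 kcal/mol; at ωB97M-V/def2-TZVP it is -46.3 kcal/mol; the shift is -4.4 kcal/mol. Over 124 counted steps of this class, the shift has its median at -3.5 kcal/mol; -4.4 kcal/mol to -2.1 kcal/mol holds eight of ten; this step is among those counted and lies at the lower end of that span. For a further step of this class, take 3.5 kcal/mol off the value at M06-2X/def2-TZVP, and the result estimates that step's reaction energy at ωB97M-V/def2-TZVP, give or take 1.4 kcal/mol, as far as that span reaches from the median; what the margin covers is the shift's spread among the counted steps, not the error of either level. On this step: -41.9 kcal/mol less 3.5 kcal/mol gives -45.4 kcal/mol; at ωB97M-V/def2-TZVP the calculation gives -46.3 kcal/mol; the two values lie 0.9 kcal/mol apart, inside the margin.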